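`C=[C:6]=[C:8](O)/[N:2]=[C:3](/N)O`

What must be known before anything is claimed about this ring closure? Start with the ring of four atoms in which the bonds change: C6, C8, N2 and C3. In the reactant `C=[C:6]=[C:8](O)/[N:2]=[C:3](/N)O` three of the links between them are already there. C6 is the central carbon of an allene unit and is doubly bonded to C8. C8 carries a hydroxyl group and is singly bonded to N2. N2 is doubly bonded to C3, which bears an amino group and a second hydroxyl group. The fourth link is missing.

The product `C=[C:6]1[C:8](O)=[N:2][C:3]1(N)O` has it. The new bond C3-C6 forms, and the chain becomes a four-membered ring with a methylene group left outside it on C6. The drawn structures show what goes with that closure. C8-C6 drops to a single bond. C8-N2 rises to a double bond. C3-N2 drops to a single bond, and C3 ends with four single bonds.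

That much is read from the drawings. Three things stay open. Where along the path does the transition state lie? How long is the gap between C3 and C6 there, and how much bonding does it hold? How high is the climb?

Two conventions have to be fixed before any number can be read. For the bonding, the bond orders are of Wiberg's kind, in the IAO basis and the charges are IAO charges. For the energies, energies are given in electronic energy at B3LYP-D3(BJ)/def2-SVP in the gas phase, unless something else is named, and a barrier is counted from the minimum at the reactant end of the path.

Now walk from the reactant end. The thing to look at is the distance between the two carbon atoms that are to be joined, and the energy that goes with it. On the question of location, the transition state comes at 27% of the stretch of the path in which the bonds change. The optimised saddle point can be inspected at that very place: at 27% of the stretch of the path in which the bonds change the electronic energy at B3LYP-D3(BJ)/def2-SVP in the gas phase is 31.8 kcal/mol above the minimum at the reactant end of the path, with C3-C6 at 2.23 Å (bond order 0.34). A sceptic asks next how that position is to be classed, and judged by how far the bond changes have come, the transition state is early.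

Is there a second hump or a resting place further on? In the calculation the path has a single stage.

What to look at next is the same pair of carbon atoms on the product side of the saddle point, where the ring is closing: at 76% of the stretch of the path in which the bonds change the electronic energy at B3LYP-D3(BJ)/def2-SVP in the gas phase is 19.9 kcal/mol above the minimum at the reactant end of the path, with C3-C6 at 1.79 Å (bond order 0.77).

The last question is the height, and whether it depends on the method used for the energy. The path's own top corresponds to a barrier of 31.8 kcal/mol in electronic energy above the minimum at the reactant end of the path at B3LYP-D3(BJ)/def2-SVP in the gas phase. A single-point energy on the same geometries yields a barrier of 30.5 kcal/mol in electronic energy above the minimum at the reactant end of the path at ωB97M-V/def2-TZVP//B3LYP-D3(BJ)/def2-SVP in the gas phase.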